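Let us start with what is drawn on the board. In `C[N-:6][N+:7]#[C:8]C(F)(F)F` the carbon C8 carries a trifluoromethyl group, the central nitrogen N7 has a formal positive charge, and the terminal nitrogen N6 carries a methyl group and a formal negative charge. In `CO[C:3]#[CH:5]` the alkyne carbon C3 bears a methoxy group, and its neighbour C5 bears only a hydrogen.

Now we look at the product, `CO[c:3]1[n:6](C)[n:7][c:8](C(F)(F)F)[cH:5]1`. C8 is joined to C5, and N6 is joined to C3. We read this as two changes: C8-C5 forms, and N6-C3 forms. The methoxy carbon ends up next to the methylated nitrogen, and the carbon with the hydrogen ends up next to the carbon with the trifluoromethyl group. At the transition state the reacting atoms N6, N7, C8, C5 and C3 form a ring of five atoms.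

What we want to know next is simple to ask. How high is the climb to that saddle point? And is there one number for it, or several?

Before any energy goes on the board we fix our convention: the level is ωB97M-V/def2-TZVP//B3LYP-D3(BJ)/def2-SVP in the gas phase and the energies are given in electronic energy, unless something else is named; a barrier is counted from the separated molecules. For this cycloaddition the calculation finds a 7.6 kcal/mol barrier in electronic energy above the separated molecules at ωB97M-V/def2-TZVP//B3LYP-D3(BJ)/def2-SVP in the gas phase.

What do we get if we hold the geometries fixed and change only the level at which the energy is evaluated? Side by side, keeping the structures of the saddle point and of the minima on both sides as B3LYP-D3(BJ)/def2-SVP gave them, the barrier in electronic energy above the separated molecules in the gas phase is 3.8 kcal/mol at B3LYP-D3(BJ)/def2-SVP, 7.4 kcal/mol at M06-2X/6-311+G(d,p), 7.8 kcal/mol at ωB97X-D/6-311+G(d,p) and 7.6 kcal/mol at ωB97M-V/def2-TZVP.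

We can also write these as shifts against the level that supplied the geometries. For one of the functionals, going from B3LYP-D3(BJ)/def2-SVP to M06-2X/6-311+G(d,p)//B3LYP-D3(BJ)/def2-SVP, in electronic energy in the gas phase, raises the barrier, counted from the separated molecules, by 3.6 kcal/mol. For the other, going from B3LYP-D3(BJ)/def2-SVP to ωB97X-D/6-311+G(d,p)//B3LYP-D3(BJ)/def2-SVP, in electronic energy in the gas phase, raises the barrier, counted from the separated molecules, by 4.0 kcal/mol.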